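Which bonds have to be made and which broken between the labelled atoms is read from the reaction as drawn: `O=c1o[cH:4][c:5](C(F)(F)F)[cH:8][cH:6]1.CC(C)(C)[C:2]#[CH:3]>>CC(C)(C)[C:2]1=[CH:3][C@H:4]2OC(=O)[C@@H:6]1[CH:8]=[C:5]2C(F)(F)F`. The step drawn here, read from left to right, is a Diels-Alder reaction of a 2-pyrone with an alkyne. Two bonds form, C6-C2 and C4-C3.

The pyrone is a six-membered ring of five carbons and one oxygen, and the ring carbon next to that oxygen is a carbonyl carbon. C4 stands on the other side of the ring oxygen and bears one hydrogen. C5, its neighbour, bears the trifluoromethyl group. C8 bears one hydrogen. C6 also bears one hydrogen and closes the ring at the carbonyl carbon. The ring is drawn with double bonds at C5-C4 and C6-C8, and C8-C5 is the single bond joining them.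

The partner is a terminal alkyne, with a triple bond C2-C3. C3 bears a hydrogen and C2 bears the tert-butyl group. C6 therefore joins the carbon with the tert-butyl group, and C4 joins the carbon with the hydrogen.

The drawing shows no bond lost outright. C5-C4 drops to a single bond, C6-C8 drops to a single bond, and C8-C5 rises to a double bond. C2-C3 is a double bond in the product.

The product is a single bridged bicycle with C4 and C6 as bridgeheads, each bearing one hydrogen. Three bridges of two atoms link them: C3 and C2; C5 and C8; and the ring oxygen with the carbonyl carbon, which make up the ester group.

By reaction energy is meant the difference between the separate, relaxed molecules of the two sides; one set of geometries, optimised at B3LYP-D3(BJ)/def2-SVP, serves both levels; the comparison is of electronic energies in the gas phase. The reaction energy of this step is -29.5 kcal/mol at B3LYP/def2-SVP, -39.8 kcal/mol at B3LYP-D3(BJ)/def2-SVP: a shift of -10.3 kcal/mol. For this class (389 counted steps), shifts run from -10.6 kcal/mol to -7.8 kcal/mol in eight cases of ten, with a median of -9.0 kcal/mol; among those counted, this step lies inside that span. With a further step of this class in hand, the reaction energy at B3LYP-D3(BJ)/def2-SVP is estimated as the one at B3LYP/def2-SVP less 9.0 kcal/mol, allowing 1.6 kcal/mol, that span's farthest reach from its median; such a margin covers the move from one level to the other and says nothing of the error left at the second. Worked on this step, -29.5 kcal/mol less 9.0 kcal/mol makes -38.5 kcal/mol; at B3LYP-D3(BJ)/def2-SVP the calculation gives -39.8 kcal/mol; 1.3 kcal/mol apart, inside the margin.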